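`CC(=O)C[C@:9]1([N:5](C)C)[N:4]=[N:8]1`

C9-N4 and C9-N8 are the two bonds that have to break here, and every other change works on atoms already joined: `CC(=O)C[C@:9]1([N:5](C)C)[N:4]=[N:8]1>>CC(=O)C[C:9][N:5](C)C.[N:4]#[N:8]`. As drawn, from left to right, this step is a loss of dinitrogen from a diazirine to a carbene.

What are you looking at on the left? The reactant `CC(=O)C[C:9]1([N:5](C)C)[N:4]=[N:8]1` is a single molecule with a three-membered ring made of C9, N4 and N8. N4 and N8 are joined to each other by a double bond, and each of them is also joined to C9. Which atoms does C9 hold beyond the ring? Two substituents: N5, which bears two methyl groups, and a methylene carbon, which leads on to a ketone carbonyl with a methyl group on its other side. C9 is a carbon with four single bonds, two of them inside the ring and two outside it. N5 has three single bonds, one to C9 and one to each methyl group.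

And on the right? You see two molecules, `CC(=O)C[C:9][N:5](C)C` and `[N:4]#[N:8]`. The ring is gone. N4-N8 rises to a triple bond, and N4 and N8 leave as a separate molecule with nothing else attached to them. C9 now bears two bonds, one to N5 and one to the methylene carbon. C9 and N5 are drawn with a single line on both sides of the arrow. What about the rest of the chain? The methylene carbon, the ketone and the two methyl groups on N5 are drawn the same on both sides.

Gas phase, electronic energies, barriers from the reactant at its lowest located minimum; the geometries come from B3LYP-D3(BJ)/def2-SVP. This step's barrier is 21.2 kcal/mol at M06-2X/def2-TZVP and 19.4 kcal/mol at ωB97M-V/def2-TZVP: it moves by -1.8 kcal/mol. For that change the class's median is -2.1 kcal/mol over 53 steps computed alike; eight of ten lie between -2.4 kcal/mol and -1.8 kcal/mol; this step lies at the upper edge of that span. For a next step of this class computed alike: add the class's median to the barrier at M06-2X/def2-TZVP and allow for 0.3 kcal/mol: in eight of ten or more of these steps the sum lay that near the barrier at ωB97M-V/def2-TZVP. On this step itself 21.2 kcal/mol with the median added gives 19.1 kcal/mol, 0.3 kcal/mol from the 19.4 kcal/mol at ωB97M-V/def2-TZVP: within that allowance; taken as it is, the barrier at M06-2X/def2-TZVP misses that at ωB97M-V/def2-TZVP by 1.8 kcal/mol; this step is itself among the 53 steps counted.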